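Note to self on a hydrogen shift along a conjugated chain, with one group changed. The two reactants are `C=C(/[CH:8]=[CH:9]\[CH:2]=[CH:1]/[CH3:3])c1ccc(C(F)(F)F)cc1`, the 4-(trifluoromethyl)phenyl member, and `C=C(/[CH:8]=[CH:9]\[CH:2]=[CH:1]/[CH3:3])Cc1ccccc1`, the benzyl member. Both carry a terminal methyl carbon, C3, at one end of the diene, and the chain runs from there through C1, C2 and C9 to C8. H3 leaves C3 and lands on C8: H3-C3 breaks and H3-C8 forms. C3-C1 and C2-C9 each rise to a double bond, and C1-C2 and C9-C8 each drop to a single bond.

The changed group sits on none of these atoms. It hangs on the alkene carbon bonded to C8, next to an atom that gains a bond. In one member the ring is bonded straight to that alkene carbon, and in the other a methylene carbon stands between them.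

The forecaster mistakenly expected the aryl ring to be conjugated through the alkene into C8 and the chain, with which it is only cross-conjugated. The forecaster reasoned that the moving hydrogen would carry partial positive character while the carbon chain would become electron-rich. It reasoned that the trifluoromethyl group would then stabilise the transition state more than the reactant. The forecaster judged the benzyl ring insulated by its saturated carbon, and it thought the weak donation left would slightly destabilise that transition state. The forecaster concluded that the 4-(trifluoromethyl)phenyl member would have the lower barrier. It expected the difference to be damped, since the effect would have to pass through an intervening alkene.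

Energies are given in electronic energy at ωB97M-V/def2-TZVP//B3LYP-D3(BJ)/def2-SVP in the gas phase, unless something else is named, and a barrier is counted from the reactant at its lowest located minimum. The blind forecast that the 4-(trifluoromethyl)phenyl member would have the lower barrier does not hold: the barrier in electronic energy above the reactant at its lowest located minimum at ωB97M-V/def2-TZVP//B3LYP-D3(BJ)/def2-SVP in the gas phase for the 4-(trifluoromethyl)phenyl member, 40.0 kcal/mol, is higher than that for the benzyl member, 38.5 kcal/mol. On the size of the gap, the blind forecast of 1.5 kcal/mol for the gap by which the 4-(trifluoromethyl)phenyl member would lie below the other, both barriers taken in electronic energy above the reactant at its lowest located minimum at ωB97M-V/def2-TZVP//B3LYP-D3(BJ)/def2-SVP in the gas phase, came out 3.0 kcal/mol too large. Stated as one difference, the barrier in electronic energy above the reactant at its lowest located minimum at ωB97M-V/def2-TZVP//B3LYP-D3(BJ)/def2-SVP in the gas phase of the benzyl member lies 1.5 kcal/mol below that of the 4-(trifluoromethyl)phenyl member.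

Now the two transition states. The bond orders are of Wiberg's kind, in the IAO basis, at B3LYP-D3(BJ)/def2-SVP. The carbon that bears the group is bonded to C8. The bonds to look at are H3-C8, then H3-C3.

Starting with the distances, H3-C8 at the transition state of the 4-(trifluoromethyl)phenyl member, 1.46 Å, and H3-C3, 1.43 Å, are about the same. In the other member, H3-C3 at the transition state of the benzyl member, 1.43 Å, is shorter than H3-C8, 1.47 Å. As for progress, H3-C3 and H3-C8 are about equally far along at the transition state of the 4-(trifluoromethyl)phenyl member. The same question for the other member: at the transition state of the benzyl member, H3-C3 and H3-C8 are about equally far along. Side by side, the two members are about the same in the H3-C8 distance, the H3-C3 distance, the share of its change in bond order that H3-C8 has made and the share of its change in bond order that H3-C3 has made, all at the transition state. On the position along the path, the transition state is central in both members.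

Where the step ends: the reaction energy in electronic energy between the separate, relaxed molecules of the two sides at ωB97M-V/def2-TZVP//B3LYP-D3(BJ)/def2-SVP in the gas phase for the 4-(trifluoromethyl)phenyl member, 2.5 kcal/mol, is higher than that for the benzyl member, 1.1 kcal/mol. Finally the barriers again: the barrier in electronic energy above the reactant at its lowest located minimum at B3LYP-D3(BJ)/def2-SVP in the gas phase for the 4-(trifluoromethyl)phenyl member, 37.9 kcal/mol, and that for the benzyl member, 37.0 kcal/mol, are about the same.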